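Bonds to make in `C/[N+:2]([CH2-:5])=[CH:6]/C.CO[CH:7]=[CH2:1]>>CO[C@@H:7]1[C@H:6](C)[N:2](C)[CH2:5][CH2:1]1`: C6-C7 and C5-C1, two new bonds, and C6-N2 and C7-C1 each drop to a single bond. Reading the left side: N2 carries a methyl group and links C5, the methylene end, to C6, which carries the other methyl group. On the alkene, C7 bears the methoxy group and C1 is the unsubstituted end. C5 bonds to C1 and C6 bonds to C7, so N2, C5, C1, C7 and C6 close a ring of five atoms in the product, with the methoxy group and the ring methyl on neighbouring carbons. As drawn, from left to right, this step is a 1,3-dipolar cycloaddition of an azomethine ylide to an alkene.

The saddle point and the minima on both sides were optimised at B3LYP-D3(BJ)/def2-SVP in the gas phase. At that saddle point the reacting atoms form a ring of five atoms, and it is exo, with methoxy as the reference group. Every other level is a single point on those structures. Open questions for these notes: how high is the barrier at the level of the geometry, what number does it take when the count starts from the complex of the partners, and what do other levels give on the same structures?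

Unless something else is named, barriers are counted from the separated molecules and given in electronic energy, in the gas phase, at B3LYP-D3(BJ)/def2-SVP. For the step as drawn, the calculation finds a barrier that comes to 1.5 kcal/mol in electronic energy above the separated molecules at B3LYP-D3(BJ)/def2-SVP in the gas phase. The partners also have a complex on the way in, and from that minimum the step has a barrier that comes to 5.4 kcal/mol in electronic energy above the complex of the two partners at B3LYP-D3(BJ)/def2-SVP in the gas phase. Counted from the complex of the two partners the barrier in electronic energy at B3LYP-D3(BJ)/def2-SVP in the gas phase is 3.9 kcal/mol higher than counted from the separated molecules. One caution: in a basis of this size each partner borrows the other's basis functions once the two are close, which lowers the complex and the transition state by a few kcal/mol against the separated molecules (basis-set superposition).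

Now the single points. Two are on hand, one that keeps the basis set of the optimisation and one that changes it. The one with the same basis set shows a barrier that comes to 9.6 kcal/mol in electronic energy above the separated molecules at B3LYP/def2-SVP//B3LYP-D3(BJ)/def2-SVP in the gas phase. The one with the changed basis set shows a barrier that comes to 5.4 kcal/mol in electronic energy above the separated molecules at B3LYP-D3(BJ)/def2-TZVP//B3LYP-D3(BJ)/def2-SVP in the gas phase.

Next, the two ends of the step, from the separate molecules to the separate product. The optimisation's own level has a reaction energy that comes to -62.3 kcal/mol in electronic energy between the separate, relaxed molecules of the two sides at B3LYP-D3(BJ)/def2-SVP in the gas phase. The single point with the same basis set has a reaction energy that comes to -56.0 kcal/mol in electronic energy between the separate, relaxed molecules of the two sides at B3LYP/def2-SVP//B3LYP-D3(BJ)/def2-SVP in the gas phase. The single point with the changed basis set has a reaction energy that comes to -54.9 kcal/mol in electronic energy between the separate, relaxed molecules of the two sides at B3LYP-D3(BJ)/def2-TZVP//B3LYP-D3(BJ)/def2-SVP in the gas phase.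

Back to the barrier, level against level, in the same order as before. With B3LYP-D3(BJ)/def2-SVP as the reference, B3LYP/def2-SVP//B3LYP-D3(BJ)/def2-SVP gives a barrier, counted from the separated molecules, that is 8.1 kcal/mol higher, in electronic energy in the gas phase. Then the second single point: with B3LYP-D3(BJ)/def2-SVP as the reference, B3LYP-D3(BJ)/def2-TZVP//B3LYP-D3(BJ)/def2-SVP gives a barrier, counted from the separated molecules, that is 3.9 kcal/mol higher, in electronic energy in the gas phase. Outside that comparison, ωB97M-V/def2-TZVP, which benchmarks usually find more accurate, gives this step a reaction energy of -67.2 kcal/mol on the same geometries. ωB97M-V/def2-TZVP also gives this step a barrier of 5.4 kcal/mol above the separated molecules, though there it is not clearly the better level.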